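`CC(C)(c1cccc(F)c1)[C:4]#[CH:6].C[B:3](Cl)[Cl:9]`

Let's look at the board. The alkyne is terminal: C6 carries one hydrogen, and C4 carries a quaternary carbon with two methyl groups and a benzene ring, the ring bearing fluorine meta to that carbon. In the other molecule, B3 carries a methyl group and two chlorines, and Cl9 is one of those two. Written out, the step is `CC(C)(c1cccc(F)c1)[C:4]#[CH:6].C[B:3](Cl)[Cl:9]>>CC(C)(c1cccc(F)c1)/[C:4](=[CH:6]/[Cl:9])[B:3](C)Cl`. The step drawn here, read from left to right, is a haloboration of an alkyne, boron and the halogen adding to one side over four centres.

Going through it atom by atom, we find boron on C4, the carbon with the quaternary neighbour, and Cl9 on C6, the carbon with the hydrogen. Two bonds form, C4-B3 and C6-Cl9, and one breaks, B3-Cl9. C4-C6 is drawn triple on the left and double on the right. B3 keeps its methyl group and its other chlorine.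

We have three questions for the calculation. How high is the saddle point above the two separate molecules? What energy lies between the two sides? And how far does each number differ from level to level?

The saddle point and the minima on both sides are optimised at B3LYP-D3(BJ)/def2-SVP, and every other level we meet is a single point on those geometries. Unless something else is named, an energy here is an electronic energy at B3LYP-D3(BJ)/def2-SVP in the gas phase and a barrier is counted from the separated molecules. On that footing the calculation has a barrier that comes to 15.1 kcal/mol above the separated molecules, in electronic energy at B3LYP-D3(BJ)/def2-SVP in the gas phase. For the two sides of the step we write down a -17.8 kcal/mol reaction energy between the separate, relaxed molecules of the two sides, in electronic energy at B3LYP-D3(BJ)/def2-SVP in the gas phase.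

Now we keep the geometries and change the level, taking the names in turn. The name that shares its stem with the geometry's own comes up at the start. Its single point yields a barrier that comes to 25.6 kcal/mol above the separated molecules, in electronic energy at B3LYP/6-31G(d)//B3LYP-D3(BJ)/def2-SVP in the gas phase. For the two sides it has a -8.3 kcal/mol reaction energy between the separate, relaxed molecules of the two sides, in electronic energy at B3LYP/6-31G(d)//B3LYP-D3(BJ)/def2-SVP in the gas phase. Set against B3LYP-D3(BJ)/def2-SVP, B3LYP/6-31G(d)//B3LYP-D3(BJ)/def2-SVP raises the barrier, counted from the separated molecules, by 10.5 kcal/mol; both barriers are in electronic energy in the gas phase.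

Next on the board we write a barrier that comes to 19.1 kcal/mol above the separated molecules, in electronic energy at M06-2X/6-311+G(d,p)//B3LYP-D3(BJ)/def2-SVP in the gas phase. Beside it goes a -13.1 kcal/mol reaction energy between the separate, relaxed molecules of the two sides, in electronic energy at M06-2X/6-311+G(d,p)//B3LYP-D3(BJ)/def2-SVP in the gas phase. Set against B3LYP-D3(BJ)/def2-SVP, M06-2X/6-311+G(d,p)//B3LYP-D3(BJ)/def2-SVP raises the barrier, counted from the separated molecules, by 4.0 kcal/mol; both barriers are in electronic energy in the gas phase.

The remaining two names begin with the same Greek letter. The one with the triple-zeta label gives a barrier that comes to 18.9 kcal/mol above the separated molecules, in electronic energy at ωB97M-V/def2-TZVP//B3LYP-D3(BJ)/def2-SVP in the gas phase. Its entry for the two sides is a -13.7 kcal/mol reaction energy between the separate, relaxed molecules of the two sides, in electronic energy at ωB97M-V/def2-TZVP//B3LYP-D3(BJ)/def2-SVP in the gas phase. Set against B3LYP-D3(BJ)/def2-SVP, ωB97M-V/def2-TZVP//B3LYP-D3(BJ)/def2-SVP raises the barrier, counted from the separated molecules, by 3.8 kcal/mol; both barriers are in electronic energy in the gas phase.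

The other one gives a barrier that comes to 17.0 kcal/mol above the separated molecules, in electronic energy at ωB97X-D/def2-SVP//B3LYP-D3(BJ)/def2-SVP in the gas phase. Under it we write a -17.9 kcal/mol reaction energy between the separate, relaxed molecules of the two sides, in electronic energy at ωB97X-D/def2-SVP//B3LYP-D3(BJ)/def2-SVP in the gas phase. Set against B3LYP-D3(BJ)/def2-SVP, ωB97X-D/def2-SVP//B3LYP-D3(BJ)/def2-SVP raises the barrier, counted from the separated molecules, by 1.9 kcal/mol; both barriers are in electronic energy in the gas phase.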